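Notes to self on the ring closure of `C=C/C=C\C(=O)C1OCCO1` to `C1=CCOC(C2OCCO2)=C1`. What the forecaster could see: the two drawn structures, the list of bonds that change, the level and the medium. What it could not see: any number from the calculation, neither an energy nor a distance nor a bond order.

The structures first, with labels: `C1COC([C:5](/[CH:6]=[CH:7]\[CH:1]=[CH2:3])=[O:9])O1>>C1COC([C:5]2=[CH:6][CH:7]=[CH:1][CH2:3][O:9]2)O1`. The chain runs O9, C5, C6, C7, C1, C3. C5 is the ketone carbon and also carries the dioxolane ring, which takes no part in the step. The only new bond is C3-O9, which forms and closes a six-membered ring. Nothing breaks. As drawn, C5-O9 drops to a single bond, C6-C5 rises to a double bond, C7-C6 drops to a single bond, C1-C7 rises to a double bond and C3-C1 drops to a single bond. The double bond between C6 and C7 is drawn cis, so C5 and C1 stand on the same side of it.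

Now the forecast. The forecaster reasoned that this is an electrocyclic closure in which the pi bonds shift around the six-atom array. It thought that the acetal substituent would not change the character of the step. The forecaster argued that a carbonyl group and an alkene are traded for a single bond to oxygen, an enol ether and a ring, so that the overall energy change should be small. From that small energy change it inferred that the transition state should be central on the path. For C3-O9 at the saddle point, the forecaster expected a distance above the product value, and it expected a value below that of the all-carbon analogue. For the barrier, the forecaster expected a value under that of the all-carbon triene, and it thought that the polarity of the oxygen terminus would help.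

On to the calculation, geometry first. The located saddle point has a single imaginary frequency of 443i cm-1. The optimised structure shows C3-O9 at 1.98 Å at the transition state, to be set beside C3-O9 at 1.44 Å at the product end of the path. On this distance, the blind forecast of 2.05 Å for C3-O9 at the transition state is 0.07 Å longer than the calculated value and counts as a hit.

A word on definitions for what comes next: the charges are IAO charges and the bond orders are of Wiberg's kind, in the IAO basis, at B3LYP-D3(BJ)/def2-SVP. The new bond stands at a C3-O9 bond order of 0.38 at the transition state. Going round the chain from the oxygen end, three of the bonds show a C5-O9 bond order of 1.51, a C7-C6 bond order of 1.40 and a C3-C1 bond order of 1.43. The two bonds that lie between them come with a C6-C5 bond order of 1.30 and a C1-C7 bond order of 1.42. As for the course of the changes, along the path the bonds change in one stage. For the two termini I keep the charges in pairs. C3 carries a charge of -0.23 e on C3 at the reactant end of the path and a charge of -0.10 e on C3 at the transition state. O9 carries a charge of -0.42 e on O9 at the reactant end of the path and a charge of -0.39 e on O9 at the transition state. Measured on the new bond, C3-O9 has made 38% of its change in bond order. Where the saddle point sits on the path: the blind forecast that the transition state would be central does not hold: the saddle point is early.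

Finally the energies, and the convention for them: energies are given in electronic energy at PBE0-D3(BJ)/def2-TZVP//B3LYP-D3(BJ)/def2-SVP in the gas phase, unless something else is named, and a barrier is counted from the minimum at the reactant end of the path. Between the two ends the calculation finds a reaction energy in electronic energy between the minima at the two ends of the path at PBE0-D3(BJ)/def2-TZVP//B3LYP-D3(BJ)/def2-SVP in the gas phase that comes to -9.5 kcal/mol. The climb to the saddle point comes out as a 13.5 kcal/mol barrier in electronic energy above the minimum at the reactant end of the path at PBE0-D3(BJ)/def2-TZVP//B3LYP-D3(BJ)/def2-SVP in the gas phase. The blind forecast of 24.0 kcal/mol for the barrier in electronic energy above the minimum at the reactant end of the path at PBE0-D3(BJ)/def2-TZVP//B3LYP-D3(BJ)/def2-SVP in the gas phase lies 10.5 kcal/mol over the calculated value.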